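Which groups sit on the reacting atoms, as drawn in `COC(=O)C[C:8]#[N+:1][S-:6].CO/[CH:2]=[CH:3]/C>>COC(=O)C[C:8]1=[N:1][S:6][C@H:2](OC)[C@H:3]1C`? On the left, a triple bond joins C8 to N1, N1 bears the formal positive charge and S6 the formal negative charge. C8 carries a methylene group, and that methylene carries a methyl ester. In the second molecule a double bond joins C2 to C3; C2 bears a methoxy group and C3 a methyl group.

What happens to these atoms? As drawn, from left to right, this step is a 1,3-dipolar cycloaddition of a nitrile sulfide to an alkene. Two bonds form, C8-C3 and S6-C2. C3-C2 drops to a single bond, and C8-N1 ends as a double bond. The product `COC(=O)CC1=NS[C@H](OC)[C@H]1C` holds a five-membered ring.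

What might one foresee from the structures alone? The forecaster reasoned that the methoxy group would push density onto C3. C3 should then be the nucleophilic end of the alkene. C8 should be the electrophilic end, with the positive charge next to it. Sulfur should then close onto C2. The forecaster expected a modest penalty from bending the dipole and from the methyl group on C3. For the reaction energy, the forecaster judged the dipole to be a high-energy species. It reasoned that trading pi bonds for two sigma bonds should release energy.

How high is the barrier, then? Here what follows is electronic energy at ωB97M-V/def2-TZVP on geometries from B3LYP-D3(BJ)/def2-SVP in the gas phase wherever nothing else is named, with each barrier counted from the separated molecules. The calculation finds an 8.6 kcal/mol barrier in electronic energy above the separated molecules at ωB97M-V/def2-TZVP//B3LYP-D3(BJ)/def2-SVP in the gas phase. The blind forecast of 14.0 kcal/mol for the barrier in electronic energy above the separated molecules at ωB97M-V/def2-TZVP//B3LYP-D3(BJ)/def2-SVP in the gas phase lies 5.4 kcal/mol over the calculated value.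

Does that number stay put when the kind of energy changes? With zero-point energy the step shows a 9.5 kcal/mol barrier in electronic energy with zero-point energy above the separated molecules at ωB97M-V/def2-TZVP//B3LYP-D3(BJ)/def2-SVP in the gas phase. In enthalpy it shows a 9.2 kcal/mol barrier in enthalpy above the separated molecules at ωB97M-V/def2-TZVP//B3LYP-D3(BJ)/def2-SVP in the gas phase. Free energy comes next, as a 22.2 kcal/mol barrier in free energy (harmonic, 1 atm) above the separated molecules at ωB97M-V/def2-TZVP//B3LYP-D3(BJ)/def2-SVP in the gas phase. The treatment of low modes gives a 23.0 kcal/mol barrier in free energy (low modes after Grimme, 1 atm) above the separated molecules at ωB97M-V/def2-TZVP//B3LYP-D3(BJ)/def2-SVP in the gas phase.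

One choice remains open for a free energy. A standard state names the reference at which the free energy of each dissolved species is counted, and for a solute that reference is a fixed molar concentration. On that footing the harmonic treatment gives a 20.4 kcal/mol barrier in free energy (harmonic, 1 M) above the separated molecules at ωB97M-V/def2-TZVP//B3LYP-D3(BJ)/def2-SVP in the gas phase. The treatment of low modes then gives a 21.1 kcal/mol barrier in free energy (low modes after Grimme, 1 M) above the separated molecules at ωB97M-V/def2-TZVP//B3LYP-D3(BJ)/def2-SVP in the gas phase.

What does the level of theory do, on unchanged geometries? With the saddle point and the minima on both sides kept as optimised at B3LYP-D3(BJ)/def2-SVP, the barrier in electronic energy above the separated molecules in the gas phase comes to 2.6 kcal/mol at B3LYP-D3(BJ)/def2-SVP, 11.4 kcal/mol at B3LYP/6-31G(d), 7.9 kcal/mol at M06-2X/6-31G(d), 2.9 kcal/mol at PBE0-D3(BJ)/def2-SVP and 8.6 kcal/mol at ωB97M-V/def2-TZVP. Each of the other levels can also be set beside the one that made the geometries. Set against B3LYP-D3(BJ)/def2-SVP, B3LYP/6-31G(d)//B3LYP-D3(BJ)/def2-SVP raises the barrier, counted from the separated molecules, by 8.8 kcal/mol, both in electronic energy in the gas phase. Set against B3LYP-D3(BJ)/def2-SVP, M06-2X/6-31G(d)//B3LYP-D3(BJ)/def2-SVP raises the barrier, counted from the separated molecules, by 5.3 kcal/mol, both in electronic energy in the gas phase. Set against B3LYP-D3(BJ)/def2-SVP, PBE0-D3(BJ)/def2-SVP//B3LYP-D3(BJ)/def2-SVP moves the barrier, counted from the separated molecules, by 0.3 kcal/mol, which counts as about the same, both in electronic energy in the gas phase.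

Where does the step lead? The path ends with a -34.2 kcal/mol reaction energy in electronic energy between the minima at the two ends of the path at B3LYP-D3(BJ)/def2-SVP in the gas phase. The same minima show a -44.0 kcal/mol reaction energy in electronic energy between the minima at the two ends of the path at ωB97M-V/def2-TZVP//B3LYP-D3(BJ)/def2-SVP in the gas phase. The separated molecules show a -53.2 kcal/mol reaction energy in electronic energy between the separate, relaxed molecules of the two sides at ωB97M-V/def2-TZVP//B3LYP-D3(BJ)/def2-SVP in the gas phase. The blind forecast of -58.0 kcal/mol for the reaction energy in electronic energy between the separate, relaxed molecules of the two sides at ωB97M-V/def2-TZVP//B3LYP-D3(BJ)/def2-SVP in the gas phase lies 4.8 kcal/mol under the calculated value.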